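`CC(C)(C)[N+:9](=[CH2:3])[O-:5].CC[C:1]#[CH:4]`

A tert-butyl group sits on N9 of the one partner and an ethyl group on C1 of the other, in `CC(C)(C)[N+:9](=[CH2:3])[O-:5].CC[C:1]#[CH:4]>>CC[C:1]1=[CH:4][CH2:3][N:9](C(C)(C)C)[O:5]1`. C3 is a bare methylene end, and O5 carries the formal negative charge beside the formally positive N9. C4 is the terminal carbon of the triple bond and bears one hydrogen.

Which bonds must change? C3-C4 forms and O5-C1 forms. They close a ring of five atoms: C1, C4, C3, N9 and O5. C3-N9 drops to a single bond, and C4-C1 drops to a double bond.

The step drawn here, read from left to right, is a 1,3-dipolar cycloaddition of a nitrone to an alkyne.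

How high should the barrier stand? One would expect a moderately slow thermal reaction from partners without activating groups. The forecaster reasoned that the barrier would exceed that of the corresponding alkene reaction because a linear alkyne must distort.

How much energy should the step release? The forecaster reasoned that trading the alkyne pi bond and the nitrone carbon-nitrogen pi bond for two new single bonds would release a great deal. The forecaster expected the weak nitrogen-oxygen bond to keep this drive below that of an all-carbon cycloaddition.

For all that comes next, the level is ωB97M-V/def2-TZVP//B3LYP-D3(BJ)/def2-SVP in the gas phase, the energies are given in electronic energy and a barrier is counted from the separated molecules, unless something else is named. The calculation finds a 12.8 kcal/mol barrier above the separated molecules, in electronic energy at ωB97M-V/def2-TZVP//B3LYP-D3(BJ)/def2-SVP in the gas phase. Concerning the height of the saddle point, the blind forecast of 17.0 kcal/mol for the barrier in electronic energy above the separated molecules at ωB97M-V/def2-TZVP//B3LYP-D3(BJ)/def2-SVP in the gas phase came out 4.2 kcal/mol too high.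

What becomes of that barrier as the kind of energy changes? The first correction brings a 13.8 kcal/mol barrier above the separated molecules, in electronic energy with zero-point energy at ωB97M-V/def2-TZVP//B3LYP-D3(BJ)/def2-SVP in the gas phase. Next comes a 13.3 kcal/mol barrier above the separated molecules, in enthalpy at ωB97M-V/def2-TZVP//B3LYP-D3(BJ)/def2-SVP in the gas phase.

The free energy of activation is the free energy of the saddle point minus that of the starting molecules, the quantity that enters the rate constant. The harmonic treatment yields a 26.0 kcal/mol barrier above the separated molecules, in free energy (harmonic, 1 atm) at ωB97M-V/def2-TZVP//B3LYP-D3(BJ)/def2-SVP in the gas phase. The other treatment of the low modes yields a 26.7 kcal/mol barrier above the separated molecules, in free energy (low modes after Grimme, 1 atm) at ωB97M-V/def2-TZVP//B3LYP-D3(BJ)/def2-SVP in the gas phase. A new standard state then brings a 24.1 kcal/mol barrier above the separated molecules, in free energy (harmonic, 1 M) at ωB97M-V/def2-TZVP//B3LYP-D3(BJ)/def2-SVP in the gas phase. With that standard state, the low-mode treatment brings a 24.8 kcal/mol barrier above the separated molecules, in free energy (low modes after Grimme, 1 M) at ωB97M-V/def2-TZVP//B3LYP-D3(BJ)/def2-SVP in the gas phase.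

Where does the step lead? The path ends with a -45.5 kcal/mol reaction energy between the minima at the two ends of the path, in electronic energy at ωB97M-V/def2-TZVP//B3LYP-D3(BJ)/def2-SVP in the gas phase. The geometry level has a -42.8 kcal/mol reaction energy between the minima at the two ends of the path, in electronic energy at B3LYP-D3(BJ)/def2-SVP in the gas phase. The step shows a -51.2 kcal/mol reaction energy between the separate, relaxed molecules of the two sides, in electronic energy at ωB97M-V/def2-TZVP//B3LYP-D3(BJ)/def2-SVP in the gas phase. The blind forecast of -40.0 kcal/mol for the reaction energy in electronic energy between the separate, relaxed molecules of the two sides at ωB97M-V/def2-TZVP//B3LYP-D3(BJ)/def2-SVP in the gas phase came out 11.2 kcal/mol too high.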